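`COC(=O)C[C:8]#[N+:9][S-:2].COC(=O)O[CH:4]=[CH2:7]>>COC(=O)C[C:8]1=[N:9][S:2][CH2:7][C@H:4]1OC(=O)OC`

`COC(=O)C[C:8]#[N+:9][S-:2].CS[CH:4]=[CH2:7]>>COC(=O)C[C:8]1=[N:9][S:2][CH2:7][C@@H:4]1SC`

One class holds both reactions shown: taken from left to right as drawn, either one is a 1,3-dipolar cycloaddition of a nitrile sulfide to an alkene.

A single group separates the two structures: the methoxycarbonyloxy member has a methoxycarbonyloxy group on C4 of the alkene, and the methylthio member has a methylthio group there. The left-hand side of each reaction holds two molecules. One is the same nitrile sulfide in both members: C8 is triply bonded to N9, N9 carries a positive formal charge and is bonded to S2, and S2 carries a negative one; a methylene group joins C8 to a methyl ester. The other is the alkene, with a double bond C4-C7 and C7 as its unsubstituted methylene end. The right-hand side of each reaction holds one molecule, a neutral five-membered ring of C8, N9, S2, C7 and C4. Two bonds are new on that side: C8-C4 forms and S2-C7 forms. The bond C4-C7 drops to a single bond, and C8-N9 stands as a double bond where the left-hand side has a triple bond. No pair of atoms bonded on the left-hand side is parted on the right-hand side, and the formal charges are gone. The changed group sits directly on C4 on each side, an atom whose bonds change: on the left-hand side it is on an alkene carbon, on the right-hand side on the ring carbon between C8 and C7. In the methoxycarbonyloxy member an oxygen atom joins it to C4, in the methylthio member a sulfur atom.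

The reaction energies compared come from the single level B3LYP-D3(BJ)/def2-SVP, for the gas phase; a reaction energy is, for both members, the difference between the separate, relaxed molecules of the two sides, left-hand side subtracted from right-hand side; lower means more negative or less positive, and a lower member is named only where the two differ by more than 1.0 kcal/mol; reactants and products keep the structures optimised at B3LYP-D3(BJ)/def2-SVP, where their harmonic frequencies are computed as well; the conditions behind a free energy are an ideal gas at 1 atm for each molecule, and 298.15 K; two molecules end as one in both reactions: translation and rotation are given up for vibration, a loss of entropy that the free energy counts and the electronic energy does not.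

In electronic energy the methoxycarbonyloxy member shows a reaction energy of -48.2 kcal/mol, the methylthio member one of -48.6 kcal/mol; the two differ by 0.4 kcal/mol: too close to call.

The reaction energies in free energy are -28.7 kcal/mol (the methoxycarbonyloxy member) and -30.8 kcal/mol (the methylthio member), so that the methylthio member lies 2.1 kcal/mol lower.

Subtracting the methoxycarbonyloxy member's reaction energy from the methylthio member's gives the energy of a formal exchange: the methylthio member's reaction forwards, the methoxycarbonyloxy member's backwards.

The methoxycarbonyloxy member's reaction energy shifts by +19.5 kcal/mol between electronic energy and free energy; the methylthio member's shifts by +17.8 kcal/mol; that takes the difference from -0.4 kcal/mol to -2.1 kcal/mol: a change of 1.7 kcal/mol.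

The count for this class covers 1,131 pairs built from 621 reactions: signs aside, the median is 17.4 kcal/mol for a reaction energy's shift and 0.7 kcal/mol for a difference's change, and 1.4 kcal/mol bounds the change in eight pairs out of ten; 879 pairs can be ranked in electronic energy, and in free energy the ranking is unchanged in 802, reversed in none and lost, as too close, in 77; this pair was itself counted.

For a pair of the class that was not counted, the difference in free energy can be put equal to the one in electronic energy, a rule that is off by 1.4 kcal/mol or less eight times out of ten; of the 879 ranked pairs the ranking survives in 802; one reaction energy alone shifts by 17.4 kcal/mol in the median, at least double the 0.7 kcal/mol of a difference; the accuracy of the harmonic treatment is not what these counts test.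

In this pair the difference changes by 1.7 kcal/mol, outside the rule's 1.4 kcal/mol; and a ranking is possible in free energy (the methylthio member lower) but not in electronic energy.

How often such an estimate holds was counted on some computed cases of the class; for further cases it may hold less often.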